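Six atoms make up the ring in which the bonds change, and the drawn reaction names them: `Br/[CH:1]=[CH:7]/[CH:4]=[CH2:6].CCC(=O)[C:9](C)=[CH2:8]>>CCC(=O)[C@:9]1(C)[C@@H:1](Br)[CH:7]=[CH:4][CH2:6][CH2:8]1`. Going round that ring, one meets C1, C7, C4, C6, C8 and C9. C6-C8 and C1-C9 are the two new bonds. C4-C7 rises to a double bond, while C6-C4, C7-C1 and C8-C9 each drop to a single bond.

As drawn, from left to right, this step is a Diels-Alder reaction.

How high is the saddle point on the way to the product? Before any number can answer, two things have to be known: which kind of energy is being compared, and from which starting point it is counted. For a start, the setting, unless another is named: electronic energy, ωB97M-V/def2-TZVP//B3LYP-D3(BJ)/def2-SVP, the gas phase, with a barrier measured from the separated molecules. The calculation finds a barrier of 16.9 kcal/mol at ωB97M-V/def2-TZVP//B3LYP-D3(BJ)/def2-SVP in the gas phase, in electronic energy, above the separated molecules.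

What happens once zero-point energy enters? The count then stands at a barrier of 18.7 kcal/mol at ωB97M-V/def2-TZVP//B3LYP-D3(BJ)/def2-SVP in the gas phase, in electronic energy with zero-point energy, above the separated molecules. Enthalpy is the next kind to ask about, and it comes to a barrier of 17.9 kcal/mol at ωB97M-V/def2-TZVP//B3LYP-D3(BJ)/def2-SVP in the gas phase, in enthalpy, above the separated molecules. And free energy? With harmonic modes the saddle point lies at a barrier of 32.3 kcal/mol at ωB97M-V/def2-TZVP//B3LYP-D3(BJ)/def2-SVP in the gas phase, in free energy (harmonic, 1 atm), above the separated molecules. Does the treatment of the low modes matter? Handled after Grimme, they give a barrier of 32.9 kcal/mol at ωB97M-V/def2-TZVP//B3LYP-D3(BJ)/def2-SVP in the gas phase, in free energy (low modes after Grimme, 1 atm), above the separated molecules.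

One term is still open. The standard state of a free energy for dissolved species is the reference concentration, a fixed amount of substance per volume, to which that free energy is referred. With harmonic modes this choice gives a barrier of 30.4 kcal/mol at ωB97M-V/def2-TZVP//B3LYP-D3(BJ)/def2-SVP in the gas phase, in free energy (harmonic, 1 M), above the separated molecules. With the low modes after Grimme it gives a barrier of 31.0 kcal/mol at ωB97M-V/def2-TZVP//B3LYP-D3(BJ)/def2-SVP in the gas phase, in free energy (low modes after Grimme, 1 M), above the separated molecules.

All of these count from the separated molecules. What changes with the zero? The other starting point is the complex that the two partners form. From there the calculation has a barrier of 19.5 kcal/mol at ωB97M-V/def2-TZVP//B3LYP-D3(BJ)/def2-SVP in the gas phase, in electronic energy, above the complex of the two partners. In free energy, with the low modes after Grimme, the same zero carries a barrier of 22.2 kcal/mol at ωB97M-V/def2-TZVP//B3LYP-D3(BJ)/def2-SVP in the gas phase, in free energy (low modes after Grimme, 1 atm), above the complex of the two partners.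

How far apart do the two zeros lie? Counted from the complex of the two partners the barrier in electronic energy at B3LYP-D3(BJ)/def2-SVP in the gas phase is 4.9 kcal/mol higher than counted from the separated molecules. Keep basis-set superposition in mind: with a double-zeta basis, partners that sit close use each other's basis functions, so the complex and the saddle point both come out a few kcal/mol too low relative to the separated molecules.

Where does the step lead? The path has a -36.8 kcal/mol reaction energy at ωB97M-V/def2-TZVP//B3LYP-D3(BJ)/def2-SVP in the gas phase, in electronic energy, between the minima at the two ends of the path. The other method shows a -32.3 kcal/mol reaction energy at B3LYP-D3(BJ)/def2-SVP in the gas phase, in electronic energy, between the minima at the two ends of the path.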